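The diene `[CH2:4]=[CH:5][CH:9]=[CH2:3]` carries only hydrogens on its four carbons, with methylene ends at C4 and C3. In `N#C/[CH:2]=[CH:1]/Cl` a cyano group sits on C2 and a chlorine on C1, on opposite sides of the double bond. In the product `N#C[C@H:2]1[CH2:4][CH:5]=[CH:9][CH2:3][C@@H:1]1Cl` these two carbons are saturated neighbours in a cyclohexene ring. C4-C2 forms and C3-C1 forms. C4-C5, C9-C3 and C2-C1 each drop to a single bond, while C5-C9 rises to a double bond. The reacting atoms form a ring of six atoms at the transition state, in the exo shape.

The forecaster reasoned that the cyano group would activate the alkene toward an unsubstituted diene. It thought that the chlorine should add hardly any activation. The diene was expected to pay a small price for reaching the shape needed for ring closure. The forecaster concluded that the exo barrier should lie somewhat above that of a typical cyano-activated endo addition. For the reaction energy, the forecaster argued that trading two pi bonds for two sigma bonds should release much energy, and that the lost conjugation of the cyano group with the alkene would trim the gain slightly.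

One convention comes ahead of the energies: what follows is electronic energy at ωB97M-V/def2-TZVP on geometries from B3LYP-D3(BJ)/def2-SVP in the gas phase wherever nothing else is named, with each barrier counted from the separated molecules. For this saddle point the calculation gives a barrier in electronic energy above the separated molecules at ωB97M-V/def2-TZVP//B3LYP-D3(BJ)/def2-SVP in the gas phase that comes to 20.0 kcal/mol. The blind forecast of 22.0 kcal/mol for the barrier in electronic energy above the separated molecules at ωB97M-V/def2-TZVP//B3LYP-D3(BJ)/def2-SVP in the gas phase came out 2.0 kcal/mol too high, which counts as a hit. The ring closure ends with a -49.5 kcal/mol reaction energy in electronic energy between the separate, relaxed molecules of the two sides at ωB97M-V/def2-TZVP//B3LYP-D3(BJ)/def2-SVP in the gas phase. As to that quantity, the blind forecast of -38.0 kcal/mol for the reaction energy in electronic energy between the separate, relaxed molecules of the two sides at ωB97M-V/def2-TZVP//B3LYP-D3(BJ)/def2-SVP in the gas phase came out 11.5 kcal/mol too high.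

The same saddle point carries several barrier values. On fixed geometries, the barrier in electronic energy above the separated molecules in the gas phase, always with the saddle point and the minima on both sides as optimised at B3LYP-D3(BJ)/def2-SVP, comes to 14.1 kcal/mol at B3LYP-D3(BJ)/def2-SVP, 18.9 kcal/mol at M06-2X/def2-TZVP, 12.2 kcal/mol at PBE0-D3(BJ)/def2-SVP and 20.0 kcal/mol at ωB97M-V/def2-TZVP. Set against the level of the geometry, going from B3LYP-D3(BJ)/def2-SVP to M06-2X/def2-TZVP//B3LYP-D3(BJ)/def2-SVP, in electronic energy in the gas phase, raises the barrier, counted from the separated molecules, by 4.9 kcal/mol. By the same reckoning, going from B3LYP-D3(BJ)/def2-SVP to PBE0-D3(BJ)/def2-SVP//B3LYP-D3(BJ)/def2-SVP, in electronic energy in the gas phase, lowers the barrier, counted from the separated molecules, by 1.9 kcal/mol.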